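`CC(C)(C)O[C:4]1=[CH:7][CH2:9][C:5]1=O`

At what stretch of C5-C9 does this four-membered ring reach its saddle point? Let us put the step on the board: `CC(C)(C)O[C:4]1=[CH:7][CH2:9][C:5]1=O>>CC(C)(C)O[C:4]([CH:7]=[CH2:9])=[C:5]=O`. As drawn, from left to right, this step is an electrocyclic ring opening of a cyclobutenone to a vinylketene.

We begin by reading the left-hand side. The ring holds C4, C7, C9 and C5. C5 carries the carbonyl oxygen, C4 carries the tert-butoxy group through its oxygen, C4 and C7 share the ring double bond, and C9 is a methylene carbon. On the right-hand side the ring is gone, and the oxygen substituent still sits on C4. One bond breaks, and that is C5-C9. C4-C7 drops to a single bond. C7-C9 rises to a double bond. C5-C4 rises to a double bond as well, and C5 becomes the central carbon of the ketene unit.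

That leaves us with several open questions. How far has the breaking bond gone at the saddle point, and where do the three neighbouring bonds stand by then? Does charge shift between the two ends of the breaking bond? Where on the path does the saddle point lie, how high is it, and where does the step end?

We need one convention on the board. Charges are IAO charges and bond orders are Wiberg bond orders in the IAO basis, at B3LYP-D3(BJ)/def2-SVP.

We take the breaking bond and its length. The calculation starts the path with C5-C9 at 1.55 Å at the reactant end of the path and arrives at C5-C9 at 2.20 Å at the transition state. Its bond order there gives us a bond order of 0.40 for C5-C9, and C5-C9 stands at 61% of its change in bond order.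

Now for the neighbours. The optimised structure has a bond order of 1.28 for C5-C4, a bond order of 1.41 for C7-C9 and a bond order of 1.35 for C4-C7.

What about the charge? On the carbonyl end of the breaking bond we find 0.35 e on C5 at the reactant end of the path, then 0.32 e on C5 at the transition state. On the methylene end we find -0.29 e on C9 at the reactant end of the path, then -0.34 e on C9 at the transition state.

We can now place the saddle point on the path. Along the path the bonds change in one stage, and the transition state is late.

Next we turn to the energy. What follows is electronic energy with zero-point energy at ωB97X-D/def2-TZVP on geometries from B3LYP-D3(BJ)/def2-SVP in the gas phase, with each barrier counted from the reactant at its lowest located minimum, wherever nothing else is named. For this ring the calculation finds a 32.6 kcal/mol barrier at ωB97X-D/def2-TZVP//B3LYP-D3(BJ)/def2-SVP in the gas phase, in electronic energy with zero-point energy, above the reactant at its lowest located minimum. The step closes with a reaction energy of 10.1 kcal/mol at ωB97X-D/def2-TZVP//B3LYP-D3(BJ)/def2-SVP in the gas phase, in electronic energy with zero-point energy, between the reactant and the product, each at its lowest located minimum.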